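How far does the barrier of this formyl shift depend on the calculation behind it, and what do I allow for on a next step of its class?

Take the reaction as drawn, `C=[C:2]([CH:1]=O)/[C:4](N)=[N:8]/N>>C=[C:2]=[C:4](N)[N:8](N)[CH:1]=O`, and read off what sits on and next to the reacting atoms. The steps of its class are taken from two public data sets and computed anew: those in which the same pattern of bonds between the same elements forms, breaks and changes in order. C2 carries three neighbours: a methylene end through a double bond, the formyl carbon C1 through a single bond, and C4 through a single bond. C1 holds its oxygen by a double bond and bears one hydrogen. C4 bears an amino group and is joined to N8 by a double bond. N8 bears a second amino group, so the two nitrogens of that end are bonded to each other. No hydrogen stands on C2, C4 or N8. The four reacting atoms make an open chain in the reactant, C1, C2, C4, N8, with the formyl carbon at one end and N8 at the other. Neither drawn molecule holds a ring or a formal charge.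

Comparing the two sides, the formyl group leaves C2 and stands on N8 in the product. The bond C1-N8 forms and C2-C1 breaks. C4-C2 rises to a double bond, and C2 now has two double bonds, one to the methylene carbon and one to C4. C4-N8 drops to a single bond, and N8 now bears C4, its amino group and the formyl carbon, each by a single bond. The formyl group itself, the methylene end and the two amino groups are drawn unchanged. At the saddle point, C1, C2, C4 and N8 form a ring of four atoms.

Electronic energies in the gas phase, barriers from the minimum at the reactant end of the path; both levels on geometries from B3LYP-D3(BJ)/def2-SVP. Between M06-2X/def2-TZVP and ωB97M-V/def2-TZVP this step's barrier moves by -1.3 kcal/mol: from 52.7 kcal/mol to 51.4 kcal/mol. Of its class 282 steps are computed alike: for them that move has a median of -0.1 kcal/mol, and eight of ten lie between -0.8 kcal/mol and +1.0 kcal/mol: this step lies under the lower end of that span. A small median move, -0.1 kcal/mol: what counts on a next step of this class computed alike is the allowance, 1.1 kcal/mol around the barrier at M06-2X/def2-TZVP with the median added: it held in eight of ten or more of these steps. For this step the sum is 52.6 kcal/mol and the barrier at ωB97M-V/def2-TZVP 51.4 kcal/mol: 1.2 kcal/mol apart, outside the allowance; without the median added the miss is 1.3 kcal/mol; this step is itself among the 282 steps counted.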